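`CC[C:8](C)=[N+:9]=[N-:1].FC(F)(F)OC[C:2]#[CH:5]`

A single group separates the two alkynes: the methylene carbon bonded to C2 bears a trifluoromethoxy group in `FC(F)(F)OC[C:2]#[CH:5]` and a methoxymethyl group in `COCC[C:2]#[CH:5]`. Each alkyne meets the same diazo compound, `CC[C:8](C)=[N+:9]=[N-:1]`; for the trifluoromethoxy member the step is drawn as `CC[C:8](C)=[N+:9]=[N-:1].FC(F)(F)OC[C:2]#[CH:5]>>CC[C@:8]1(C)[N:9]=[N:1][C:2](COC(F)(F)F)=[CH:5]1`. The methoxymethyl member differs in that one group alone. Two bonds form, C8-C5 and N1-C2, and the product carries a ring of five atoms: C8, N9, N1, C2 and C5. The varied group stands on none of these atoms. It is attached to the methylene carbon, and that carbon is attached to C2, an atom that gains a bond. Three questions open from here. How high is the barrier with each group? What happens at N1-C2, the new bond closest to the group, and at C8-C5, at the other end of the alkyne? Where does each step end?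

The level is ωB97M-V/def2-TZVP//B3LYP-D3(BJ)/def2-SVP in the gas phase, the energies are given in electronic energy and a barrier is counted from the separated molecules, unless something else is named. For the two barriers, from the trifluoromethoxy member to the methoxymethyl member the barrier in electronic energy above the separated molecules at ωB97M-V/def2-TZVP//B3LYP-D3(BJ)/def2-SVP in the gas phase goes up by 6.3 kcal/mol, from 8.2 kcal/mol to 14.5 kcal/mol.

The transition states come next. The transition state is early in both members. For the forming bonds, the bond orders are of Wiberg's kind, in the IAO basis, at B3LYP-D3(BJ)/def2-SVP. N1-C2 joins the alkyne at C2, the carbon that carries the methylene with the varied group. In the calculation, N1-C2 at the transition state of the methoxymethyl member, 2.39 Å, is shorter than that bond at the transition state of the trifluoromethoxy member, 2.43 Å. C8-C5 joins the diazo carbon to C5, the terminal alkyne carbon, which bears a hydrogen. The two members are about the same in the C8-C5 distance and the mean share of their change in bond order that the two forming bonds have made, all at the transition state. How evenly do the two new bonds change? The synchronicity at the transition state of the trifluoromethoxy member, 0.77, is smaller than that at the transition state of the methoxymethyl member, 0.83.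

The step ends in the rings `CC[C@@]1(C)C=C(COC(F)(F)F)N=N1` and `CC[C@@]1(C)C=C(CCOC)N=N1`. For these products, the reaction energy in electronic energy between the separate, relaxed molecules of the two sides at ωB97M-V/def2-TZVP//B3LYP-D3(BJ)/def2-SVP in the gas phase for the trifluoromethoxy member, -63.3 kcal/mol, is lower than that for the methoxymethyl member, -58.6 kcal/mol. What does the level used for the geometries give for the two barriers? The barrier in electronic energy above the separated molecules at B3LYP-D3(BJ)/def2-SVP in the gas phase for the methoxymethyl member, 10.9 kcal/mol, is higher than that for the trifluoromethoxy member, 5.1 kcal/mol.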